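`C[C:2]1=[C:8](c2cccc(C(F)(F)F)c2)[CH2:4]O[CH2:6]1>>C[c:2]1[c:8](-c2cccc(C(F)(F)F)c2)[cH:4]o[cH:6]1.[H][H]`

`C[C:2]1=[C:8](Oc2ccccc2)[CH2:4]O[CH2:6]1>>C[c:2]1[c:8](Oc2ccccc2)[cH:4]o[cH:6]1.[H][H]`

One class holds both reactions shown: taken from left to right as drawn, either one is a loss of dihydrogen from a five-membered ring (a 1,4-elimination across the ring).

One group on C8 is the single change between the two structures: the 3-(trifluoromethyl)phenyl member has a benzene ring joined to C8 directly through a ring carbon, with the trifluoromethyl group at the meta position of that ring, and the phenoxy member has a plain benzene ring joined to C8 through an oxygen atom. On the left-hand side of each reaction stands a single molecule, a five-membered ring with one oxygen atom in it. C4 and C6 are its two methylene carbons, each bonded to the ring oxygen, and C2 and C8 carry its double bond. On the right-hand side stand two molecules, a furan ring and dihydrogen. For both members, H4-H6 forms, H4-C4 breaks and C6-H6 breaks. In the ring, C4-C8 rises to a double bond, C2-C6 rises to a double bond, and C8-C2 drops to a single bond. The changed group sits on C8 on each side, an atom whose bonds change: C8 is one end of C4-C8 and of C8-C2. That puts the group next to C4, which loses H4. C6, which loses H6, is further off, two ring bonds away from C8.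

Lower means further towards the negative; at 1.0 kcal/mol or less apart, two reaction energies are too close to call; the four numbers rest on the structures optimised at B3LYP-D3(BJ)/def2-SVP; the four reaction energies are electronic energies, computed for the gas phase; either member's reaction energy is a difference between the separate, relaxed molecules of the two sides: right-hand side less left-hand side.

At B3LYP-D3(BJ)/def2-SVP, 14.3 kcal/mol is computed as the reaction energy of the 3-(trifluoromethyl)phenyl member, 15.5 kcal/mol as that of the phenoxy member; the 3-(trifluoromethyl)phenyl member's reaction energy is the lower of the two, by 1.2 kcal/mol.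

At ωB97M-V/def2-TZVP the 3-(trifluoromethyl)phenyl member shows a reaction energy of 15.7 kcal/mol, the phenoxy member one of 17.0 kcal/mol: the 3-(trifluoromethyl)phenyl member is lower in reaction energy by 1.3 kcal/mol.

The difference, the phenoxy member's reaction energy less the 3-(trifluoromethyl)phenyl member's, is what a formal exchange would cost or give: the phenoxy member's reaction forwards together with the 3-(trifluoromethyl)phenyl member's backwards.

From B3LYP-D3(BJ)/def2-SVP to ωB97M-V/def2-TZVP, +1.4 kcal/mol is the shift of the 3-(trifluoromethyl)phenyl member's reaction energy and +1.5 kcal/mol that of the phenoxy member's: the difference goes from +1.2 kcal/mol to +1.3 kcal/mol, a change of 0.1 kcal/mol.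

In this class, where 213 pairs of 178 reactions are counted, by size, reaction energies shift by 1.5 kcal/mol in the median and differences change by 0.1 kcal/mol; eight in ten differences change by no more than 0.3 kcal/mol; for the 88 pairs that can be ranked at B3LYP-D3(BJ)/def2-SVP, the ranking at ωB97M-V/def2-TZVP is the same in 83, reversed in none and too close to call in 5; this pair is part of that count.

Given a further pair from this class, estimate the difference at ωB97M-V/def2-TZVP by the one at B3LYP-D3(BJ)/def2-SVP; eight times out of ten the two lie within 0.3 kcal/mol; in 83 of the 88 ranked pairs the lower member stays the same; for a single reaction energy the median shift is 1.5 kcal/mol, two times the difference's 0.1 kcal/mol or more; whether either level is right in itself, these counts do not say.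

Held against that rule, this pair's difference changes by 0.1 kcal/mol, within the rule's 0.3 kcal/mol; the 3-(trifluoromethyl)phenyl member stays the lower member, at B3LYP-D3(BJ)/def2-SVP and at ωB97M-V/def2-TZVP.

How often such an estimate holds was counted on some computed cases of the class; for further cases it may hold less often.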